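Notes to self, on one saddle point and its many barriers. Start with the aldehyde `COc1ccccc1[CH:5]=[O:7]`: its carbon C5 is double-bonded to O7, carries one hydrogen and sits directly on a benzene ring, and the ring carbon next to that attachment point bears a methoxy group. The other partner is `[CH2:8]=[CH:6][CH:1]=[CH2:2]`, whose terminal carbons C8 and C2 are plain methylene ends with no substituent, while C6 and C1 are the two inner carbons. The whole step as drawn: `[CH2:8]=[CH:6][CH:1]=[CH2:2].COc1ccccc1[CH:5]=[O:7]>>COc1ccccc1[C@H:5]1[CH2:8][CH:6]=[CH:1][CH2:2][O:7]1`.

The step drawn here, read from left to right, is a hetero-Diels-Alder reaction of a diene with a heterodienophile.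

Reading the drawing, two bonds form, C8-C5 and C2-O7. C5-O7 drops to a single bond, C6-C1 rises to a double bond, and C8-C6 and C1-C2 drop to single bonds. The product `COc1ccccc1[C@H:5]1[CH2:8][CH:6]=[CH:1][CH2:2][O:7]1` has a six-membered ring containing O7, with the methoxy-bearing aryl group on C5.

So how high is the barrier? Which kind of energy is being quoted, and where does the count start? Those two questions need separate answers.

Unless something else is named, an energy here is an electronic energy at ωB97M-V/def2-TZVP on geometries from B3LYP-D3(BJ)/def2-SVP in the gas phase and a barrier is counted from the separated molecules. The transition state computed for this step is the exo one; the endo one lies lower in energy. The calculation places the saddle point at a barrier of 26.7 kcal/mol at ωB97M-V/def2-TZVP//B3LYP-D3(BJ)/def2-SVP in the gas phase, in electronic energy, above the separated molecules.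

Now the kinds of energy, one at a time. Zero-point energy comes next, with a barrier of 28.8 kcal/mol at ωB97M-V/def2-TZVP//B3LYP-D3(BJ)/def2-SVP in the gas phase, in electronic energy with zero-point energy, above the separated molecules. For enthalpy, the entry is a barrier of 27.7 kcal/mol at ωB97M-V/def2-TZVP//B3LYP-D3(BJ)/def2-SVP in the gas phase, in enthalpy, above the separated molecules. Free energy brings a barrier of 41.6 kcal/mol at ωB97M-V/def2-TZVP//B3LYP-D3(BJ)/def2-SVP in the gas phase, in free energy (harmonic, 1 atm), above the separated molecules. A different treatment of the low modes gives a barrier of 42.3 kcal/mol at ωB97M-V/def2-TZVP//B3LYP-D3(BJ)/def2-SVP in the gas phase, in free energy (low modes after Grimme, 1 atm), above the separated molecules.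

One more choice remains. The standard state is the reference condition, a set pressure or a set concentration, at which the free energy of each species is counted. Moving to the concentration scale, the harmonic treatment gives a barrier of 39.7 kcal/mol at ωB97M-V/def2-TZVP//B3LYP-D3(BJ)/def2-SVP in the gas phase, in free energy (harmonic, 1 M), above the separated molecules. The low-mode treatment on that scale gives a barrier of 40.4 kcal/mol at ωB97M-V/def2-TZVP//B3LYP-D3(BJ)/def2-SVP in the gas phase, in free energy (low modes after Grimme, 1 M), above the separated molecules.

Next, the zero of the count. Where else can the count start? The calculation has a barrier of 28.4 kcal/mol at ωB97M-V/def2-TZVP//B3LYP-D3(BJ)/def2-SVP in the gas phase, in electronic energy, above the complex of the two partners. The same zero carries a barrier of 29.9 kcal/mol at ωB97M-V/def2-TZVP//B3LYP-D3(BJ)/def2-SVP in the gas phase, in electronic energy with zero-point energy, above the complex of the two partners. In enthalpy, it carries a barrier of 28.1 kcal/mol at ωB97M-V/def2-TZVP//B3LYP-D3(BJ)/def2-SVP in the gas phase, in enthalpy, above the complex of the two partners. Free energy from the complex comes to a barrier of 33.8 kcal/mol at ωB97M-V/def2-TZVP//B3LYP-D3(BJ)/def2-SVP in the gas phase, in free energy (harmonic, 1 atm), above the complex of the two partners. With the other low-mode treatment, the entry is a barrier of 32.3 kcal/mol at ωB97M-V/def2-TZVP//B3LYP-D3(BJ)/def2-SVP in the gas phase, in free energy (low modes after Grimme, 1 atm), above the complex of the two partners.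

Where does the step lead? The path ends with a -23.2 kcal/mol reaction energy at ωB97M-V/def2-TZVP//B3LYP-D3(BJ)/def2-SVP in the gas phase, in electronic energy, between the minima at the two ends of the path. Another level gives a -20.0 kcal/mol reaction energy at B3LYP-D3(BJ)/def2-SVP in the gas phase, in electronic energy, between the minima at the two ends of the path.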